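`CC[C@@:6]1(c2ccc(Cl)cc2)[CH2:5][C:1](=O)[O:9]1`

What becomes of the bonds C5-C6, O9-C1, C5-C1 and C6-O9 in `CC[C@@:6]1(c2ccc(Cl)cc2)[CH2:5][C:1](=O)[O:9]1>>CC[C:6](c1ccc(Cl)cc1)=[O:9].O=[C:1]=[CH2:5]`?

As drawn, from left to right, this step is a [2+2] cycloreversion of a beta-lactone to a ketene and a carbonyl compound.

The reactant is a four-membered ring of three carbons and one oxygen. C1 is the carbonyl carbon of the lactone and is bonded to the ring oxygen O9 and to C5, a methylene carbon; C5 is bonded to C6, and C6 is bonded to O9. Outside the ring, C6 carries an ethyl group and a para-chlorophenyl group, and it is a stereocentre as drawn.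

C5-C6 breaks and O9-C1 breaks, which splits the ring into two molecules of two ring atoms each. No new bond joins two atoms that were apart in the reactant. C6-O9 rises to a double bond. The result is the ketone `CC[C:6](=[O:9])c1ccc(Cl)cc1`, in which C6 is the carbonyl carbon, has three neighbours and is a stereocentre no more. C5-C1 rises to a double bond. The result is the ketene `[CH2:5]=[C:1]=O`, in which C1 has two neighbours, each joined by a double bond, and C5 is a terminal methylene carbon.

Both levels are run on one set of geometries, from B3LYP-D3(BJ)/def2-SVP; the energies are electronic, in the gas phase; a reaction energy is the difference between the separate, relaxed molecules of the two sides. This step's reaction energy reads 25.1 kcal/mol at M06-2X/def2-TZVP and 27.1 kcal/mol at ωB97M-V/def2-TZVP, a shift of +2.0 kcal/mol. Within the class, over 167 counted steps, the median shift is +1.6 kcal/mol and eight of ten fall between +1.0 kcal/mol and +2.1 kcal/mol; this step is among those counted and lies inside that span. On a further step of the class, its reaction energy at M06-2X/def2-TZVP plus 1.6 kcal/mol stands for the one at ωB97M-V/def2-TZVP; 0.6 kcal/mol is the margin, that span's farthest reach from its median; what the margin covers is the shift's spread among the counted steps, not the error of either level. For this step the rule yields 25.1 kcal/mol plus 1.6 kcal/mol, that is 26.7 kcal/mol, where ωB97M-V/def2-TZVP gives 27.1 kcal/mol, a gap of 0.4 kcal/mol, inside the margin.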